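In `COC(OC)[C:3]#[CH:8].C[S:4][OH:1]>>COC(OC)[C:3](=[CH2:8])[S@@:4](C)=[O:1]`, C8-H1 and C3-S4 have to be made and O1-H1 has to be broken, but what does each molecule bring to those bonds, and what does the product look like around them?

As drawn, from left to right, this step is a syn addition of a sulfenic acid to an alkyne over five centres, giving the vinyl sulfoxide.

Take the alkyne. C3 and C8 are joined by a triple bond, and C8 is the end of the chain, carrying one hydrogen of its own. C3 has one other neighbour, a carbon that bears two methoxy groups and one hydrogen. The partner is the sulfenic acid: S4 holds a methyl group and O1, and O1 holds H1. The two molecules end up as one. C8-C3 is drawn as a double bond there, and C8 is a methylene end, with the former H1 and its own hydrogen on it. C3 has three neighbours: C8, the carbon with the two methoxy groups, and S4. S4 has the methyl group, C3 and O1 around it, with the sulfur-oxygen bond drawn double where the acid has it single, and O1 bears no hydrogen. S4 is drawn as a stereocentre with a defined configuration.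

A reaction energy is the difference between the separate, relaxed molecules of the two sides; both levels are run on one set of geometries, from B3LYP-D3(BJ)/def2-SVP; electronic energies in the gas phase are used throughout. This step's reaction energy is -32.2 kcal/mol at M06-2X/def2-TZVP and -34.8 kcal/mol at ωB97M-V/def2-TZVP: the reaction energy shifts by -2.6 kcal/mol. Within the class, over 339 counted steps, the shift has its median at -2.9 kcal/mol; -3.4 kcal/mol to -2.5 kcal/mol holds eight of ten; this step is among those counted and lies inside that span. As to a further step of the class, the class's rule gives that step's reaction energy at ωB97M-V/def2-TZVP as the one at M06-2X/def2-TZVP less 2.9 kcal/mol; 0.5 kcal/mol is the margin (how far that span reaches from its median); that margin is on the change of level alone. Applied to this step, the rule turns -32.2 kcal/mol into -35.1 kcal/mol (less 2.9 kcal/mol); the value computed at ωB97M-V/def2-TZVP is -34.8 kcal/mol, 0.3 kcal/mol away, inside the margin; if the 2.9 kcal/mol is left out, the gap comes to 2.6 kcal/mol.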